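On seeing `C[C@H:5]([CH2:4][CH:6]=[CH2:1])[C:3](Cl)=[CH2:9]>>C/[CH:5]=[C:3](\Cl)[CH2:9][CH2:1][CH:6]=[CH2:4]` the forecaster thought at once of a chain of six carbons closing on itself. As drawn, from left to right, this step is a Cope rearrangement. As drawn, C4-C5 breaks and C1-C9 forms. C6-C4 rises to a double bond, C5-C3 rises to a double bond, C1-C6 drops to a single bond and C3-C9 drops to a single bond. C5 carries the methyl group and C3 carries the chlorine. The path under discussion has a boat transition state: its ring of six reacting atoms lies roughly as in the boat form of cyclohexane.

The forecaster reasoned that no charges would form and that six electrons would move around the ring in one thermally allowed event. The forecaster argued that a boat would bring C3 and C6 into repulsive contact and would cost extra energy. The methyl group on C5 was expected to help, because an alkyl group should stabilise the partial radical character appearing at C5. It also expected a more substituted alkene at C5-C3 to help. The chlorine on C3 should change little, with only slight delocalisation expected into the forming allyl fragment. The forecaster judged both effects small and expected them to lower the barrier relative to an unsubstituted boat. The forecaster inferred a figure for the electronic barrier from these considerations. The forecaster pictured a transition state lying midway between reactant and product. The forecaster reasoned that methyl stabilisation at C5 would make C1-C9 a little longer than C4-C5 at the saddle point.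

The calculation can now be taken in the same sequence, energy and then geometry. For the energetics of the step, here the level is ωB97X-D/def2-SVP//B3LYP-D3(BJ)/def2-SVP in the gas phase, energies are told in electronic energy and a barrier is measured from the minimum at the reactant end of the path, save where something else is named. The overall balance comes to a -0.6 kcal/mol reaction energy at ωB97X-D/def2-SVP//B3LYP-D3(BJ)/def2-SVP in the gas phase, in electronic energy, between the minima at the two ends of the path. The saddle point carries a single imaginary frequency of 504i cm-1. The calculation gives a 44.2 kcal/mol barrier at ωB97X-D/def2-SVP//B3LYP-D3(BJ)/def2-SVP in the gas phase, in electronic energy, above the minimum at the reactant end of the path. The blind forecast of 40.0 kcal/mol for the barrier in electronic energy above the minimum at the reactant end of the path at ωB97X-D/def2-SVP//B3LYP-D3(BJ)/def2-SVP in the gas phase lies 4.2 kcal/mol under the calculated value.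

Turning to the geometry, the breaking bond starts from C4-C5 measuring 1.55 Å at the reactant end of the path, and the optimised saddle point has C4-C5 measuring 2.16 Å at the transition state. The forecast of 2.08 Å for C4-C5 is 0.08 Å shorter than the calculated value and counts as a hit. The forming bond ends with C1-C9 measuring 1.54 Å at the product end of the path, and the saddle point has C1-C9 measuring 2.19 Å at the transition state. The forecast of 2.15 Å for C1-C9 is 0.04 Å shorter than the calculated value and counts as a hit. C1-C9 at the transition state, 2.19 Å, and C4-C5, 2.16 Å, are about the same.

On the question of bonding, the charges are IAO charges and the bond orders are of Wiberg's kind, in the IAO basis, at B3LYP-D3(BJ)/def2-SVP. The saddle point shows a bond order of 0.41 for C1-C9 at the transition state and a bond order of 0.43 for C4-C5. Next come a bond order of 1.45 for C6-C4 and a bond order of 1.39 for C5-C3. The remaining pair stands at a bond order of 1.48 for C1-C6 and a bond order of 1.46 for C3-C9. One carbon of the forming bond has a charge of -0.30 e on C1 at the reactant end of the path, beside a charge of -0.26 e on C1 at the transition state. The other carbon of that bond has a charge of -0.31 e on C9 at the reactant end of the path, beside a charge of -0.28 e on C9 at the transition state. One carbon of the breaking bond has a charge of -0.24 e on C4 at the reactant end of the path, beside a charge of -0.27 e on C4 at the transition state. The other carbon of that bond has a charge of -0.09 e on C5 at the reactant end of the path, beside a charge of -0.11 e on C5 at the transition state. Of the stretching of the two forming and breaking bonds in the imaginary mode, C1-C9 makes up 52%.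

The remaining question is where the saddle point lies between the two ends of the path. C1-C9 has made 42% of its change in bond order at the transition state, while C4-C5 has made 56% of its change in bond order. The two forming and breaking bonds have made 49% of their change in bond order on average. Along the path the bonds change in one stage. The blind forecast that the transition state would be central holds: the saddle point is central.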